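Question: in the step `CC(=O)[C:8]#[N+:1][S-:9].C/[N:2]=[CH:4]/CCC#N>>CC(=O)[C:8]1=[N:1][S:9][N:2](C)[C@@H:4]1CCC#N`, where partner A is `CC(=O)[C:8]#[N+:1][S-:9]`, which bears N1, C8 and S9, and partner B is `C/[N:2]=[CH:4]/CCC#N`, which bears N2 and C4, which bonds change, what does the transition state look like, and how high is the barrier?

The frontier orbitals come first, and energies are given in free energy (harmonic, 1 atm) at ωB97M-V/def2-TZVP//B3LYP-D3(BJ)/def2-SVP in the gas phase, unless something else is named, and a barrier is counted from the separated molecules. Partner A has the HOMO of partner A at -6.5 eV at B3LYP-D3(BJ)/def2-SVP and the LUMO of partner A at -2.7 eV at B3LYP-D3(BJ)/def2-SVP. Partner B, for its part, has the HOMO of partner B at -7.1 eV at B3LYP-D3(BJ)/def2-SVP and the LUMO of partner B at -0.5 eV at B3LYP-D3(BJ)/def2-SVP. Which pairing of filled and empty orbitals lies closer in energy? The gap from the HOMO of partner A to the LUMO of partner B at B3LYP-D3(BJ)/def2-SVP, 6.1 eV, is larger than the gap from the HOMO of partner B to the LUMO of partner A at B3LYP-D3(BJ)/def2-SVP, 4.3 eV.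

Now the structures. In partner A, C8 bears the acetyl group and is joined by a triple bond to N1, which carries the formal positive charge and is bonded to S9, which carries the formal negative charge. In partner B, N2 bears a methyl group and is joined by a double bond to C4, which bears a hydrogen and a two-carbon chain ending in a cyano group. The drawing asks for two new bonds, C8-C4 and S9-N2, and no bond breaks. C4-N2 drops to a single bond, and C8-N1 is drawn triple in partner A and double in the product. The product holds a five-membered ring.

The step drawn here, read from left to right, is a 1,3-dipolar cycloaddition of a nitrile sulfide to an imine. This way round is computed here as a rival to the other one; whether partners of these two kinds take it in an experiment is not said here.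

How long are the two new bonds at the transition state, how far has each come, and how does the motion divide between them? The optimised saddle point has a single imaginary frequency of 393i cm-1 and 2.07 Å for C8-C4 and 2.66 Å for S9-N2 at the transition state. C8-C4 makes up 84% of the stretching of the two forming bonds in the imaginary mode, and S9-N2 makes up 16% of the stretching of the two forming bonds in the imaginary mode. By bond order is meant the Wiberg bond order in the IAO basis, by charge the IAO charge, at B3LYP-D3(BJ)/def2-SVP. The same structure has a bond order of 0.37 for C8-C4 at the transition state and a bond order of 0.26 for S9-N2. It also has a bond order of 2.01 for C8-N1 and a bond order of 1.59 for C4-N2. C8-C4 has made 39% of its change in bond order, and S9-N2 has made 28% of its change in bond order. On average the two forming bonds stand at 33% of their change in bond order.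

Where between reactant and product does the structure lie? The transition state is early, and the path has a single stage.

How high is the step? The calculation arrives at a 27.0 kcal/mol barrier in free energy (harmonic, 1 atm) above the separated molecules at ωB97M-V/def2-TZVP//B3LYP-D3(BJ)/def2-SVP in the gas phase.

What does it cost, in electronic energy, to bend each partner into shape, and what does their interaction return? The 19.6 kcal/mol of electronic energy to distort partner A, the 12.3 kcal/mol of electronic energy to distort partner B and the electronic interaction energy of -26.1 kcal/mol between them add up to the barrier of 5.8 kcal/mol in electronic energy above the separated molecules at B3LYP-D3(BJ)/def2-SVP in the gas phase.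

Where does the step end? It ends with a reaction energy in free energy (harmonic, 1 atm) between the separate, relaxed molecules of the two sides at ωB97M-V/def2-TZVP//B3LYP-D3(BJ)/def2-SVP in the gas phase that comes to -26.9 kcal/mol.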